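Which bonds have to be made and which have to be broken can be read from the labelled reaction: `CO/[C:6](=[N:9]\C)[N-:5][N+:4]#[C:3]c1ccccc1Cl>>CO[c:6]1[n:9](C)[c:3](-c2ccccc2Cl)[n:4][n:5]1`. As drawn, from left to right, this step is a ring closure of an N-imidoyl nitrile imine to a 4H-1,2,4-triazole. The one bond to be made is C3-N9, and the drawing shows no bond between two atoms that is lost outright. The reactant is an open chain that runs C3, N4, N5, C6, N9. It is neutral overall, with a formal positive charge on N4 and a formal negative charge on N5. C3 is triply bonded to N4 and carries a phenyl ring with a chlorine ortho to the point of attachment. C6 is singly bonded to N5, doubly bonded to N9 and carries a methoxy group. N9 bears a methyl group. The new bond joins the two ends of this chain, C3 and N9. The product is a five-membered ring of two carbons and three nitrogens, and it has no formal charges. Written with localised bonds, this ring has its two double bonds at N5-C6 and C3-N4. In that form, N5-C6 rises to a double bond and C6-N9 drops to a single bond. C3-N4 is a triple bond on the left and a double bond on the right. In the product, N9 is bonded to C3, to C6 and to its methyl carbon, and C3 is bonded to N4, to N9 and to the chlorophenyl ring. All energies are electronic energies in the gas phase; both levels are run on one set of geometries, from B3LYP-D3(BJ)/def2-SVP; reaction energies are differences between the reactant and the product, each at its lowest located minimum. From B3LYP/def2-SVP to B3LYP-D3(BJ)/def2-SVP this step's reaction energy goes from -46.8 kcal/mol to -50.2 kcal/mol: the reaction energy shifts by -3.4 kcal/mol. Over 65 counted steps of this class, the shift has its median at -2.8 kcal/mol; -3.2 kcal/mol to -1.8 kcal/mol holds eight of ten; this step is among those counted and lies under that span. Given a further step of the class, the class's rule gives that step's reaction energy at B3LYP-D3(BJ)/def2-SVP as the one at B3LYP/def2-SVP less 2.8 kcal/mol, allowing 1.0 kcal/mol (how far that span reaches from its median); the margin tells how well the one level can stand in for the other in this class, not how accurate either is. This step by the rule: -46.8 kcal/mol less 2.8 kcal/mol comes to -49.6 kcal/mol; the calculation at B3LYP-D3(BJ)/def2-SVP has -50.2 kcal/mol; the two values lie 0.6 kcal/mol apart, inside the margin; if the 2.8 kcal/mol is left out, the gap comes to 3.4 kcal/mol; a step beyond the span's end nearer the median can still lie inside the margin, which is the span's longer side. This step's reaction energy is better taken from ωB97M-V/def2-TZVP, which on the same geometries gives -58.8 kcal/mol.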